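The question is how high the barrier of `O=[C:6]=[CH:9]/[CH:1]=[CH:8]\[CH:3]=[CH:2]\Cl>>O=[C:6]1[CH:9]=[CH:1][CH:8]=[CH:3][C@@H:2]1Cl` is, and which of its several numbers is meant.

In the reactant the oxygen sits on C6, the central carbon of the ketene unit, and the chlorine sits on C2, beside one hydrogen, at the other end of the carbon chain. C6 and C2 are thus the two ends of the chain, and C6-C2 forms. The product is drawn as a six-membered ring in which the carbonyl carbon stands next to the carbon bearing the chlorine. C9-C1 and C8-C3 each rise to a double bond, and C6-C9, C1-C8 and C3-C2 each drop to a single bond. How high is the saddle point on the way there? Does that figure stay the same from one kind of energy to the next, from one level to the next, and from one medium to the next?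

The step drawn here, read from left to right, is a six-electron ring closure of a dienylketene to a cyclohexa-2,4-dienone.

Energies are given in electronic energy at ωB97M-V/def2-TZVP//B3LYP-D3(BJ)/def2-SVP in the gas phase, unless something else is named, and a barrier is counted from the minimum at the reactant end of the path. For this step the calculation gives a barrier in electronic energy above the minimum at the reactant end of the path at ωB97M-V/def2-TZVP//B3LYP-D3(BJ)/def2-SVP in the gas phase that comes to 10.9 kcal/mol.

Now the kinds of energy, starting from that bare figure. The first correction leads to a barrier in electronic energy with zero-point energy above the minimum at the reactant end of the path at ωB97M-V/def2-TZVP//B3LYP-D3(BJ)/def2-SVP in the gas phase that comes to 10.8 kcal/mol. Next comes a barrier in enthalpy above the minimum at the reactant end of the path at ωB97M-V/def2-TZVP//B3LYP-D3(BJ)/def2-SVP in the gas phase that comes to 10.0 kcal/mol. The step after that arrives at a barrier in free energy (harmonic, 1 atm) above the minimum at the reactant end of the path at ωB97M-V/def2-TZVP//B3LYP-D3(BJ)/def2-SVP in the gas phase that comes to 12.3 kcal/mol. The geometry's own level offers a comparison here: going from electronic energy to free energy (harmonic, 1 atm) at B3LYP-D3(BJ)/def2-SVP in the gas phase raises the barrier, counted from the minimum at the reactant end of the path, by 1.4 kcal/mol. A separate treatment of the low modes yields a barrier in free energy (low modes after Grimme, 1 atm) above the minimum at the reactant end of the path at ωB97M-V/def2-TZVP//B3LYP-D3(BJ)/def2-SVP in the gas phase that comes to 11.8 kcal/mol.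

The standard state of a free energy for a dissolved species is the reference concentration at which that species is counted. On that footing the harmonic treatment has a barrier in free energy (harmonic, 1 M) above the minimum at the reactant end of the path at ωB97M-V/def2-TZVP//B3LYP-D3(BJ)/def2-SVP in the gas phase that comes to 12.3 kcal/mol. The treatment of the low modes then has a barrier in free energy (low modes after Grimme, 1 M) above the minimum at the reactant end of the path at ωB97M-V/def2-TZVP//B3LYP-D3(BJ)/def2-SVP in the gas phase that comes to 11.8 kcal/mol.

What happens when the structures stay and the method changes? Keeping the structures of the saddle point and of the minima on both sides as B3LYP-D3(BJ)/def2-SVP gave them, the barrier in electronic energy above the minimum at the reactant end of the path in the gas phase is 7.5 kcal/mol at B3LYP-D3(BJ)/def2-SVP, 9.8 kcal/mol at M06-2X/6-31G(d), 11.0 kcal/mol at ωB97X-D/6-311+G(d,p), 11.6 kcal/mol at ωB97X-D/def2-TZVP and 10.9 kcal/mol at ωB97M-V/def2-TZVP. How far does each method stand from the one that supplied the geometries? Set against B3LYP-D3(BJ)/def2-SVP, M06-2X/6-31G(d)//B3LYP-D3(BJ)/def2-SVP raises the barrier, counted from the minimum at the reactant end of the path, by 2.3 kcal/mol, both in electronic energy in the gas phase. Next, set against B3LYP-D3(BJ)/def2-SVP, ωB97X-D/6-311+G(d,p)//B3LYP-D3(BJ)/def2-SVP raises the barrier, counted from the minimum at the reactant end of the path, by 3.5 kcal/mol, both in electronic energy in the gas phase. Likewise, set against B3LYP-D3(BJ)/def2-SVP, ωB97X-D/def2-TZVP//B3LYP-D3(BJ)/def2-SVP raises the barrier, counted from the minimum at the reactant end of the path, by 4.1 kcal/mol, both in electronic energy in the gas phase.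

The surrounding medium is the last question. Going from the gas phase to a conductor-like polarizable continuum model of acetonitrile at B3LYP-D3(BJ)/def2-SVP, in electronic energy, moves the barrier, counted from the minimum at the reactant end of the path, by 0.5 kcal/mol, which counts as about the same, and going from the gas phase to the SMD (solvation model based on density) continuum model of acetonitrile at B3LYP-D3(BJ)/def2-SVP, in electronic energy, moves the barrier, counted from the minimum at the reactant end of the path, by 0.6 kcal/mol, which counts as about the same. For the second solvent, going from the gas phase to a conductor-like polarizable continuum model of toluene at B3LYP-D3(BJ)/def2-SVP, in electronic energy, moves the barrier, counted from the minimum at the reactant end of the path, by 0.3 kcal/mol, which counts as about the same, and going from the gas phase to the SMD (solvation model based on density) continuum model of toluene at B3LYP-D3(BJ)/def2-SVP, in electronic energy, moves the barrier, counted from the minimum at the reactant end of the path, by 0.4 kcal/mol, which counts as about the same.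

Where does the step lead? The calculation finds a -24.0 kcal/mol reaction energy in electronic energy between the minima at the two ends of the path at B3LYP-D3(BJ)/def2-SVP in the gas phase. The step has a -24.9 kcal/mol reaction energy in electronic energy between the minima at the two ends of the path at ωB97M-V/def2-TZVP//B3LYP-D3(BJ)/def2-SVP in the gas phase.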